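Look first at what sits on the reacting atoms in `C/[CH:1]=[CH:2]/[CH:7]=[CH:5]/Cl.CCC[CH:3]=[O:6]>>CCC[C@H:3]1[C@H:5](Cl)[CH:7]=[CH:2][C@H:1](C)[O:6]1`. C1 carries a methyl group and is joined by its double bond to C2. C5 carries the chlorine and is joined by its double bond to C7. C3 is the aldehyde carbon, with a propyl chain on it, and O6 is its oxygen.

As drawn, from left to right, this step is a hetero-Diels-Alder reaction of a diene with a heterodienophile.

C5-C3 forms and C1-O6 forms, and these two new bonds close a ring of six atoms. C7-C2 rises to a double bond, while C5-C7, C2-C1 and C3-O6 each drop to a single bond.

The forecaster reasoned that a plain aldehyde with no catalyst was a weaker two-atom partner than an alkene. It expected a higher barrier than for an all-carbon cycloaddition because the carbonyl pi bond was strong and poorly matched in energy to the diene. Groups on both diene ends and on C3 should add a little further to that barrier. The forecaster reasoned that the bonds gained would outweigh the bonds lost. It expected less energy released than in an all-carbon case because the carbonyl pi bond given up was strong.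

Now for the figures. Unless something else is named, an energy here is an electronic energy at ωB97M-V/def2-TZVP on geometries from B3LYP-D3(BJ)/def2-SVP in the gas phase and a barrier is counted from the separated molecules. The transition state computed for this step is the exo one; the endo one lies lower in energy. The calculation gives a 24.8 kcal/mol barrier at ωB97M-V/def2-TZVP//B3LYP-D3(BJ)/def2-SVP in the gas phase, in electronic energy, above the separated molecules. The blind forecast of 30.0 kcal/mol for the barrier in electronic energy above the separated molecules at ωB97M-V/def2-TZVP//B3LYP-D3(BJ)/def2-SVP in the gas phase lies 5.2 kcal/mol over the calculated value.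

With zero-point energy the figure becomes a 26.9 kcal/mol barrier at ωB97M-V/def2-TZVP//B3LYP-D3(BJ)/def2-SVP in the gas phase, in electronic energy with zero-point energy, above the separated molecules. Enthalpy comes to a 26.0 kcal/mol barrier at ωB97M-V/def2-TZVP//B3LYP-D3(BJ)/def2-SVP in the gas phase, in enthalpy, above the separated molecules.

Next comes the activation quantity that ties the height of a barrier directly to the rate of a step at a given temperature. The harmonic treatment gives a 40.2 kcal/mol barrier at ωB97M-V/def2-TZVP//B3LYP-D3(BJ)/def2-SVP in the gas phase, in free energy (harmonic, 1 atm), above the separated molecules. Grimme's treatment of the low modes gives a 40.7 kcal/mol barrier at ωB97M-V/def2-TZVP//B3LYP-D3(BJ)/def2-SVP in the gas phase, in free energy (low modes after Grimme, 1 atm), above the separated molecules. A change of standard state brings a 38.3 kcal/mol barrier at ωB97M-V/def2-TZVP//B3LYP-D3(BJ)/def2-SVP in the gas phase, in free energy (harmonic, 1 M), above the separated molecules. With Grimme's low modes that same state brings a 38.8 kcal/mol barrier at ωB97M-V/def2-TZVP//B3LYP-D3(BJ)/def2-SVP in the gas phase, in free energy (low modes after Grimme, 1 M), above the separated molecules.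

The zero can also move. The two molecules form a complex at the reactant end of the path, and from there the calculation has a 26.1 kcal/mol barrier at ωB97M-V/def2-TZVP//B3LYP-D3(BJ)/def2-SVP in the gas phase, in electronic energy, above the complex of the two partners. The same zero in Grimme's free energy carries a 29.5 kcal/mol barrier at ωB97M-V/def2-TZVP//B3LYP-D3(BJ)/def2-SVP in the gas phase, in free energy (low modes after Grimme, 1 atm), above the complex of the two partners.

That leaves where the step leads. The step delivers a -28.0 kcal/mol reaction energy at ωB97M-V/def2-TZVP//B3LYP-D3(BJ)/def2-SVP in the gas phase, in electronic energy, between the separate, relaxed molecules of the two sides. The blind forecast of -20.0 kcal/mol for the reaction energy in electronic energy between the separate, relaxed molecules of the two sides at ωB97M-V/def2-TZVP//B3LYP-D3(BJ)/def2-SVP in the gas phase lies 8.0 kcal/mol over the calculated value. The path shows a -26.7 kcal/mol reaction energy at ωB97M-V/def2-TZVP//B3LYP-D3(BJ)/def2-SVP in the gas phase, in electronic energy, between the minima at the two ends of the path. The geometry method gives a -23.3 kcal/mol reaction energy at B3LYP-D3(BJ)/def2-SVP in the gas phase, in electronic energy, between the minima at the two ends of the path.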